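Let us begin at the board with what the forecaster could see: the structures, the two bonds that change, the level and the medium, and what was asked, with none of the calculated numbers. The reaction as drawn is `c1cccc(C(OC(c2nc[c:1](nc2)[Cl:9])=O)c2ccccc2)c1.C[S-:4]>>c1cccc(C(c2ccccc2)OC(=O)c2nc[c:1](nc2)[S:4]C)c1.[Cl-:9]`. What happens here is an attack by an anion at an aromatic carbon that bears a halogen. The ring is six-membered and holds two nitrogens. C1 carries Cl9, a ring nitrogen stands next to C1, and the ester group sits on the ring carbon opposite C1. S4 carries the negative charge of the methanethiolate. C1-S4 forms and C1-Cl9 breaks. What the forecaster could not see is any energy or any distance.

So we follow its reasoning. The forecaster judged the ring strongly activated by its two nitrogens and the ester group. It reasoned that the thiolate would be a strong nucleophile in the gas phase. The forecaster reasoned that chloride would depart readily and that no stable adduct should form, so one transition state should carry both bond changes. It thought that the bound partners would enjoy ion-dipole stabilisation, and that part of this would be lost at the saddle point. The ring should also lose aromatic character there. The forecaster concluded with one figure for the barrier. For C1-S4 it expected a bond at the transition state stretched well beyond a normal aryl sulfide bond. For C1-Cl9 it expected considerable loosening at that same transition state.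

Now we turn to the calculation. A neural network potential named OrbMol v2 yielded structures and energies. Here gas-phase free energy (low modes treated after Grimme, 1 atm and 298 K) is meant, measured from the complex of the two partners. For the step as drawn, the calculation shows a 2.1 kcal/mol barrier. The blind forecast of 9.0 kcal/mol for the barrier came out 6.9 kcal/mol too high. Beside that climb stands a -31.1 kcal/mol reaction energy, from start to end of the path, with the products together as one complex. A single arrangement and conformer of the partners was followed, and a lower one may exist.

Next we look at the two bonds themselves. For what follows, GFN2-xTB supplied both the charges and the Wiberg bond orders. The saddle point carries C1-S4 with a bond order of 0.25 at the saddle point and C1-Cl9 with a bond order of 0.94.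

Let us take the sulfur side. The product has C1-S4 at 1.75 Å at the product end. The computed saddle point has C1-S4 of length 2.64 Å in the transition state. The guess of 2.25 Å for C1-S4 proved 0.39 Å too short.

Then we come to the chlorine side. The reactant shows C1-Cl9 of length 1.73 Å at the start of the path. The saddle point shows C1-Cl9 of length 1.75 Å at the transition state. The guess of 2.05 Å for C1-Cl9 was 0.30 Å too long. The potential approximates ωB97M-V in def2-TZVPD. A fit to DFT on related steps lowered the energy of the saddle point by three tenths of a kcal/mol.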